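The bonds that have to be made across `COC(=O)[C:5]#[N+:3][N-:9]C.c1coc(C[C:2]#[CH:1])n1>>COC(=O)[c:5]1[n:3][n:9](C)[cH:1][c:2]1Cc1ncco1` are C5-C2 and N9-C1. As drawn, from left to right, this step is a 1,3-dipolar cycloaddition of a nitrile imine to an alkyne. The nitrile imine is an open chain of three atoms, C5, N3 and N9. C5 is joined to N3 by a triple bond and carries a methyl ester group, attached through the carbonyl carbon of the ester. N3 bears the formal positive charge and has no further substituent. N9, joined to N3 by a single bond, bears the formal negative charge and a methyl group. The alkyne is terminal: C1 carries the alkyne hydrogen, and C2 carries a methylene group, whose other bond runs to the carbon lying between the oxygen and the nitrogen of an oxazole ring. The product holds a new pyrazole ring of five atoms and no formal charges, and no bond of the reactants has been broken to make it. In that ring C5, with its ester group, now neighbours C2, which bears the methylene group, and N9, with its methyl group, now neighbours C1, which bears the hydrogen; N3 lies between C5 and N9 and remains unsubstituted. C5-N3 and C2-C1, both drawn triple in the reactants, are ring bonds in the product. Counted from the complex of the two partners: electronic energies, gas phase, geometries from B3LYP-D3(BJ)/def2-SVP throughout. The barrier of this step: 16.2 kcal/mol at M06-2X/def2-TZVP; 15.3 kcal/mol at ωB97M-V/def2-TZVP; the move, -0.9 kcal/mol. The median move among 121 steps of its class computed alike is -1.3 kcal/mol; the middle eight tenths reach from -1.9 kcal/mol to -0.9 kcal/mol: this step lies at the upper edge of that span. The ωB97M-V/def2-TZVP barrier of a next step computed alike is estimated from its M06-2X/def2-TZVP barrier by adding the class's median, and 0.6 kcal/mol is the allowance: no fewer than eight of ten counted steps lay within the allowance. Taken as it is, this step's barrier at M06-2X/def2-TZVP misses the one at ωB97M-V/def2-TZVP by 0.9 kcal/mol; the class's median added gives a sum of 14.9 kcal/mol, 0.4 kcal/mol away: within the allowance. This step belongs to the 121 steps counted.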